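We begin with the neighbours of the turning bond in `OC(=O)COc1c[cH:4][c:1](-[c:5]2[c:7]3ccccc3n(C)[n:2]2)[c:6]([Cl:3])c1Cl`, compound P, where the C1-C5 bond joins an indazole to a substituted phenyl ring. Next to the axis of compound P, C7 belongs to a fused ring, N2 is bare, C6 bears a chlorine and C4 bears a hydrogen. Further out, a methyl group sits on the indazole nitrogen bonded to N2, and an oxyacetic acid chain hangs from the phenyl ring, its ether oxygen on a carbon flanked by a chlorine-bearing carbon and a carbon with a hydrogen. The energies and geometries were computed with OrbMol v2 (a neural network potential). Next on the whiteboard we draw `c1[cH:12][c:9]([c:10](cc1Cl)Cl)-[n:11]1[c:13]2c(c(C)[n:15]1)C(=O)CC(C)([CH2:14]2)C`, compound Q, a pyrazole fused to a cyclohexanone, with a dichlorophenyl ring attached to N11 through the N11-C9 bond. Of the four atoms beside the axis of compound Q, N15 is bare, C13 belongs to a fused ring, C12 bears a hydrogen and C10 bears a chlorine. A methyl group sits on the pyrazole carbon bonded to N15, and the cyclohexanone ring carries two methyl groups on one carbon. Then comes `c12n(ncn2)[c:22]([c:18]([c:21](Cl)n1)-[c:23]1[c:17](cc(F)c[c:19]1F)[F:16])N1[CH2:20]CC1`, compound R, whose C23-C18 bond ties a trifluorophenyl ring to the pyrimidine part of a triazolopyrimidine. Of the four atoms beside the axis of compound R, C21 bears a chlorine, C22 bears a nitrogen substituent, C17 bears a fluorine and C19 bears a fluorine. The substituent on C22 is an azetidine ring, attached through its nitrogen, and the third fluorine sits on the carbon opposite C23. The step, each time, is a biaryl-type turn through the plane. How do the barriers to that turn rank across our drawings?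

We follow each path through the plane before we write any energies. The twist of one ring against the other of compound P moves from about 55° through 0° at the transition state to about 60°. At the saddle point C6 of compound P faces N2 and C4 faces C7. Where C6 of compound P passes N2, the nearest approach is Cl3···N2 at 2.86 Å. We move along the board to the pyrazole and its dichlorophenyl ring. The angle between the two ring planes of compound Q goes from about 70° in the first minimum to 7° at the saddle point and to about 65° in the second minimum. At the transition state C13 of compound Q faces C12 and N15 faces C10. Here H14 belongs to the methylene group bonded to C13. On the edge where C13 of compound Q faces C12, the closest contact at the saddle point is H14···H12 at 1.82 Å. Now we take up the trifluorophenyl ring and its fused partner. The angle between the two ring planes of compound R goes from about 80° in the first minimum to 6° at the transition state and to about 75° in the second minimum. Going through the plane brings C17 of compound R past C22 and C19 past C21. Here H20 belongs to an azetidine methylene group bonded to the ring nitrogen. Where C17 of compound R passes C22, F16···H20 closes to 2.25 Å at the transition state.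

We now put energies on the board. Barriers count from the first minimum, as gas-phase electronic energy. We start with a climb of 5.4 kcal/mol to the saddle point for compound P. Beside it we write a barrier of 12.5 kcal/mol for compound Q and a barrier of 33.8 kcal/mol for compound R. Each barrier comes from one starting conformer only. The end minus the start of compound P comes to 0.0 kcal/mol, and the two count as level. End minus start of compound Q comes to 0.1 kcal/mol, and the two count as level. The end minus the start of compound R is 0.0 kcal/mol, too little to call one the lower. The barriers rise in the order compound P, compound Q, compound R. We add a note on where these numbers come from. The potential approximates ωB97M-V/def2-TZVPD. We also mark how far our search along each path went. A single transition state was located per molecule, and others may exist. Finally, we step back and look at the whole drawings, with an acid chain on one, a ketone on another and an azetidine on the third. The molecules differ in more than the groups next to the axis.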